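I start with what is drawn. The diene is `Cl[C:6]([CH:5]=[CH2:2])=[CH2:9]`. Chlorine sits on C6, an inner carbon of the diene. C6 is joined to C5 and to the methylene end C9. C5 carries the other methylene end, C2. The partner is `O=C[CH:7]=[CH2:8]`. Its aldehyde group sits on C7, and C8 is a bare methylene end.

Now the product, `O=C[C@H:7]1[CH2:9][C:6](Cl)=[CH:5][CH2:2][CH2:8]1`. It holds a six-membered ring as drawn. C2-C8 forms. C9-C7 forms. So the aldehyde-bearing carbon is joined to the methylene end next to the chlorine-bearing carbon. C5-C6 rises to a double bond. C2-C5 drops to a single bond, C6-C9 drops to a single bond, and C8-C7 drops to a single bond. I commit to that bookkeeping.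

At the saddle point the reacting atoms form a ring of six atoms. The diene is s-cis there, and the approach is exo. The saddle point and the minima on both sides were optimised at B3LYP-D3(BJ)/def2-SVP. Every other level is a single point on those geometries.

What is open? How high is the barrier at the geometry's own level? What does each other level give for this same saddle point?

I need a convention before any energy: barriers are counted from the separated molecules; unless something else is named they are given in electronic energy, in the gas phase, at B3LYP-D3(BJ)/def2-SVP.

For the climb at the geometry's own level I find an 11.0 kcal/mol barrier in electronic energy above the separated molecules at B3LYP-D3(BJ)/def2-SVP in the gas phase. Next I take the levels by name. The calculation gives an 18.0 kcal/mol barrier in electronic energy above the separated molecules at B3LYP/6-31G(d)//B3LYP-D3(BJ)/def2-SVP in the gas phase. Then comes a 19.2 kcal/mol barrier in electronic energy above the separated molecules at B3LYP/def2-SVP//B3LYP-D3(BJ)/def2-SVP in the gas phase. After that stands a 14.3 kcal/mol barrier in electronic energy above the separated molecules at B3LYP-D3(BJ)/def2-TZVP//B3LYP-D3(BJ)/def2-SVP in the gas phase.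

The reaction energies get their own look. At the geometry's own level the computed value is a reaction energy of -45.9 kcal/mol in electronic energy between the separate, relaxed molecules of the two sides at B3LYP-D3(BJ)/def2-SVP in the gas phase. The following entry is a reaction energy of -39.7 kcal/mol in electronic energy between the separate, relaxed molecules of the two sides at B3LYP/6-31G(d)//B3LYP-D3(BJ)/def2-SVP in the gas phase. Then I note a reaction energy of -39.4 kcal/mol in electronic energy between the separate, relaxed molecules of the two sides at B3LYP/def2-SVP//B3LYP-D3(BJ)/def2-SVP in the gas phase. Beside it stands a reaction energy of -38.2 kcal/mol in electronic energy between the separate, relaxed molecules of the two sides at B3LYP-D3(BJ)/def2-TZVP//B3LYP-D3(BJ)/def2-SVP in the gas phase.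

Now the shifts, same order. Going from B3LYP-D3(BJ)/def2-SVP to B3LYP/6-31G(d)//B3LYP-D3(BJ)/def2-SVP, in electronic energy in the gas phase, raises the barrier, counted from the separated molecules, by 7.0 kcal/mol. Going from B3LYP-D3(BJ)/def2-SVP to B3LYP/def2-SVP//B3LYP-D3(BJ)/def2-SVP, in electronic energy in the gas phase, raises the barrier, counted from the separated molecules, by 8.2 kcal/mol. Going from B3LYP-D3(BJ)/def2-SVP to B3LYP-D3(BJ)/def2-TZVP//B3LYP-D3(BJ)/def2-SVP, in electronic energy in the gas phase, raises the barrier, counted from the separated molecules, by 3.3 kcal/mol.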